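Start with what sits around the reacting atoms in `CO/[CH:3]=[CH:9]/[CH2:7][O:2][CH:6]=[CH2:4]`. O2 joins a vinyl group, C6 and C4, to an allyl chain, C7, C9 and C3. C3, the outer end of that chain, carries a methoxy group. To reach `CO[C@H:3]([CH2:4][CH:6]=[O:2])[CH:9]=[CH2:7]`, C4-C3 forms and O2-C7 breaks. C6-O2 rises to a double bond and C7-C9 rises to a double bond. C4-C6 drops to a single bond and C9-C3 drops to a single bond. The six reacting atoms close into a ring at the transition state, in the chair shape.

The forecaster reasoned that the methoxy oxygen shares its lone pair with the double bond of the reactant, and that this sharing would be gone once C3 is saturated. It expected this to take something away from the energy released, while the trade of a carbon-carbon double bond for a carbonyl group should still leave the step clearly exothermic. For the barrier, the forecaster pictured positive character building on the allyl part and negative character on the oxygen side. It thought that the methoxy group could steady this polarisation, so the climb should be somewhat eased.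

Before any energy, the convention: what follows is electronic energy at ωB97M-V/def2-TZVP on geometries from B3LYP-D3(BJ)/def2-SVP in the gas phase wherever nothing else is named, with each barrier counted from the reactant at its lowest located minimum. The calculation gives a 33.7 kcal/mol barrier in electronic energy above the reactant at its lowest located minimum at ωB97M-V/def2-TZVP//B3LYP-D3(BJ)/def2-SVP in the gas phase. On the height of the climb, the blind forecast of 27.0 kcal/mol for the barrier in electronic energy above the reactant at its lowest located minimum at ωB97M-V/def2-TZVP//B3LYP-D3(BJ)/def2-SVP in the gas phase came out 6.7 kcal/mol too low. For the step as a whole, the blind forecast of -16.0 kcal/mol for the reaction energy in electronic energy between the separate, relaxed molecules of the two sides at ωB97M-V/def2-TZVP//B3LYP-D3(BJ)/def2-SVP in the gas phase came out 3.4 kcal/mol too low.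

That barrier is one of several ways to quote the same saddle point. By the calculation, going from electronic energy to electronic energy with zero-point energy lowers the barrier by 1.7 kcal/mol. Next, going from electronic energy to enthalpy lowers the barrier by 2.1 kcal/mol. For the plain harmonic treatment, going from electronic energy to free energy (harmonic, 1 atm) moves the barrier by 0.6 kcal/mol, which counts as about the same. The standard state of a free energy for dissolved species is a fixed reference concentration of each species in place of a reference pressure. With that state and the damped low modes, the calculation gives a 32.6 kcal/mol barrier in free energy (low modes after Grimme, 1 M) above the reactant at its lowest located minimum at ωB97M-V/def2-TZVP//B3LYP-D3(BJ)/def2-SVP in the gas phase.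

The starting point of the count can also be moved, to the minimum where the path itself ends on the reactant side, and from there the calculation gives a 32.2 kcal/mol barrier in electronic energy above the minimum at the reactant end of the path at ωB97M-V/def2-TZVP//B3LYP-D3(BJ)/def2-SVP in the gas phase.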